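`C=[C:6]([C:4](=O)O)[C@@H:7](C)[O:9]O`

Start with the bonds C4-O9, C4-C6 and C7-O9, and find them in this reaction: `C=[C:6]([C:4](=O)O)[C@@H:7](C)[O:9]O>>C=[C:6]=[CH:7]C.O=[C:4](O)[O:9]O`. A carbon-oxygen bond forms, a carbon-carbon bond breaks, a carbon-oxygen bond breaks and a carbon-carbon single bond becomes a double bond: this step and the other members of its class, steps that start from one molecule, taken from two public data sets and computed anew, share this pattern of bonds. In the steps of one class the same bonds change and the same ones share an atom; the members have at most 10 non-hydrogen atoms.

What are you looking at on the left? You have one molecule, a carboxylic acid whose acid carbon is C4. C4 carries the carbonyl oxygen and the hydroxyl group, and it is bonded to C6. C6 is an alkene carbon: a methylene end is double-bonded to it, and its other neighbour is C7. What does C7 carry? It is a stereocentre with a hydrogen, a methyl group and a hydroperoxy group, attached through O9. Which atoms react? You need to watch C4, C6, C7 and O9, and at the saddle point these form a ring of four atoms. What happens to them? C4-O9 forms, C4-C6 breaks, C7-O9 breaks, and C7-C6 rises to a double bond. What do you get on the right? You get two molecules. In the allene, C6 stands between two double bonds, one to the methylene carbon and one to C7, and C7 bears a hydrogen and the methyl group. In the peroxy acid, C4 bears the carbonyl oxygen, the hydroxyl group and the hydroperoxy group through O9.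

Gas phase, electronic energies, barriers from the minimum at the reactant end of the path; the geometries come from B3LYP-D3(BJ)/def2-SVP. This step's barrier is 74.3 kcal/mol at B3LYP/def2-SVP and 74.7 kcal/mol at B3LYP-D3(BJ)/def2-SVP: it moves by +0.4 kcal/mol. The class's own record, 343 steps computed alike: a median move of -0.1 kcal/mol, eight of ten from -0.8 kcal/mol to +0.4 kcal/mol: this step lies at the upper edge of that span. A small median move, -0.1 kcal/mol: what counts on a next step of this class computed alike is the allowance, 0.7 kcal/mol around the barrier at B3LYP/def2-SVP with the median added: it held in eight of ten or more of these steps. For this step the sum of 74.3 kcal/mol and the median is 74.2 kcal/mol; the barrier at B3LYP-D3(BJ)/def2-SVP is 74.7 kcal/mol, 0.5 kcal/mol away, within the allowance; without the median the distance is 0.4 kcal/mol; here the barrier at B3LYP/def2-SVP taken as it is lies nearer than the sum. This step is itself among the 343 steps counted.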